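Start with the drawing, `CC(=O)[N-:1]/[N+:7](C)=[N:5]/C.COC(=O)[CH:3]=[CH2:4]>>COC(=O)[C@H:3]1[N:5](C)[N:7](C)[N:1](C(C)=O)[CH2:4]1`, and read off what sits on the reacting atoms. The step drawn here, read from left to right, is a 1,3-dipolar cycloaddition of an azimine to an alkene. On the left you have a chain of three nitrogens, N1, N7 and N5, and each of them carries a group. N1 bears an acetyl group and the formal negative charge. N7, in the middle, bears a methyl group and the formal positive charge. N5 bears a methyl group too, and a double bond joins it to N7. What about the alkene? It is methyl acrylate: C3 bears the methyl ester group and one hydrogen, and C4 is the methylene end with two hydrogens. Now, which atoms meet? You pair the two ends of the nitrogen chain with the two ends of the alkene, and the labels tell you how: N5 goes to C3 and N1 goes to C4. So N5-C3 forms and N1-C4 forms, in the same step, and those are the two new bonds. What happens to the bonds already there? N5-N7 drops to a single bond, and C3-C4 drops to a single bond. What do you get? A five-membered ring of three nitrogens and two carbons, with no formal charge left on any atom. The ester-bearing C3 now has N5 as a neighbour, and C4 has the acetyl-bearing N1 as a neighbour. C3 is a stereocentre in the product as drawn.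

Electronic energies in the gas phase, barriers from the complex of the two partners; both levels on geometries from B3LYP-D3(BJ)/def2-SVP. The transition state computed for this step is the exo one. At B3LYP-D3(BJ)/def2-SVP the saddle point lies 0.7 kcal/mol below the separated molecules and above the complex to which they first bind, 12.1 kcal/mol below them: the barriers here count from that complex. One caution: in a basis of this size each partner borrows the other's basis functions once the two are close, which lowers the complex and the transition state by a few kcal/mol against the separated molecules (basis-set superposition). At B3LYP-D3(BJ)/def2-SVP this step's barrier is 11.4 kcal/mol, at B3LYP-D3(BJ)/def2-TZVP 13.7 kcal/mol: a move by +2.3 kcal/mol. That move has a median of +2.9 kcal/mol in its class (186 steps computed alike) and runs from +2.0 kcal/mol to +3.9 kcal/mol in eight of ten: this step lies inside that span. A next step of this class computed alike: its barrier at B3LYP-D3(BJ)/def2-SVP plus the class's median, give or take 1.0 kcal/mol, is what to expect at B3LYP-D3(BJ)/def2-TZVP: it held in eight of ten or more of these steps. For this step too the sum came within the allowance: 14.3 kcal/mol, 0.6 kcal/mol from its barrier at B3LYP-D3(BJ)/def2-TZVP; with nothing added the two barriers lie 2.3 kcal/mol apart; this step is itself among the 186 steps counted.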